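What does the step `N/[CH:4]=[N:5]\[CH:1](O)[OH:2]>>N[CH:4](/[N:5]=[CH:1]/O)[OH:2]` do to its bonds, how large is its barrier at two levels of theory, where does it lie among its class, and what is to be allowed for on a next step of that class? As drawn, C4 carries an amino group and one hydrogen and is joined to N5 by a double bond, while C1, on the other side of N5, carries one hydrogen and two hydroxyl groups, one of them holding O2. By its class are meant the steps of two public data sets, computed anew, that share its pattern of bonds formed, broken and changed in order between the same elements. The reactant `N/[CH:4]=[N:5]\[CH:1](O)[OH:2]` is an open chain with six heavy atoms: two carbons, two nitrogens and two oxygens. Its formamidine unit runs from the amino nitrogen through C4 to N5, and the geminal diol carbon C1 hangs on N5. Reactant and product are isomers, and O2 keeps its hydrogen throughout. The amino group on C4 and the second hydroxyl group on C1 stay where they are drawn. The four reacting atoms are C1, O2, C4 and N5, and four bonds among them change. C1-O2 breaks, and the hydroxyl group of O2 leaves C1. C4-O2 forms, and that hydroxyl group now sits on C4, across N5 from where it started. C4-N5 drops to a single bond. C1-N5 rises to a double bond. At the saddle point the reacting atoms form a ring of four atoms. In the product `N[CH:4]([OH:2])/[N:5]=[CH:1]/O`, C4 now bears the amino group, the hydroxyl group of O2 and one hydrogen, and C1 bears one hydrogen and one hydroxyl group at its double bond to N5. Barriers from the minimum at the reactant end of the path, in electronic energy, in the gas phase, on geometries optimised at B3LYP-D3(BJ)/def2-SVP. At B3LYP/def2-SVP this step's barrier is 59.3 kcal/mol, at B3LYP-D3(BJ)/def2-SVP 59.1 kcal/mol: a move by -0.2 kcal/mol. Among the 72 steps of its class computed alike the median move is -0.7 kcal/mol; between -1.3 kcal/mol and -0.2 kcal/mol lie eight of ten: this step lies at the upper edge of that span. The barrier at B3LYP/def2-SVP with the class's median added came within 0.6 kcal/mol of the barrier at B3LYP-D3(BJ)/def2-SVP in eight of ten or more of these steps: allow for as much on a next step of the class. For this step too the sum came within the allowance: 58.6 kcal/mol, 0.5 kcal/mol from its barrier at B3LYP-D3(BJ)/def2-SVP; with nothing added the two barriers lie 0.2 kcal/mol apart; this step is one of the 72 steps counted.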